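Begin at the reactant end of the path, with both molecules as drawn and every bond where the drawing has it. Here is the step you are going to follow: `CC(=O)[N-:4]/[N+:8](C)=[N:3]/C.COC[CH:6]=[CH2:2]>>COC[C@H:6]1[N:3](C)[N:8](C)[N:4](C(C)=O)[CH2:2]1`. As drawn, from left to right, this step is a 1,3-dipolar cycloaddition of an azimine to an alkene.

Read the left side first. The azimine is a chain of three nitrogens, N4, N8 and N3. The middle atom, N8, carries a methyl group and the positive charge. N4 at one end carries the acetyl group and the negative charge, and N3 at the other end carries a methyl group and is joined to N8 by a double bond. Now the alkene: C6 and C2 are joined by a double bond, C6 carries the methoxymethyl group, and C2 is a methylene end.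

Compare the two sides of the drawing. N3-C6 forms, and N4-C2 forms. N3-N8 drops to a single bond, and C6-C2 drops to a single bond. The right-hand side holds a five-membered ring made of three nitrogens and two carbons.

Keep two things open as you go: the height of the barrier and the place of the transition state on the path. For the numbers ahead, energies are given in electronic energy at B3LYP-D3(BJ)/def2-SVP in the gas phase, unless something else is named, and a barrier is counted from the complex of the two partners. One more convention: by bond order is meant the Wiberg bond order in the IAO basis. The transition state on this path has the endo shape. Along the path the bonds change in one stage.

Now you walk along the path from the reactant end. Watch the atom pairs N3 with C6 and N4 with C2: 2% into the stretch of the path in which the bonds change, the electronic energy at B3LYP-D3(BJ)/def2-SVP in the gas phase stands at 5.0 kcal/mol above the complex of the two partners; N3-C6 is 2.81 Å long (bond order 0.05), N4-C2 is 2.64 Å long (0.06).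

How high does the path climb? The calculation gives a 14.5 kcal/mol barrier in electronic energy above the complex of the two partners at B3LYP-D3(BJ)/def2-SVP in the gas phase. Right beside that stands a 20.8 kcal/mol barrier in electronic energy above the complex of the two partners at ωB97M-V/def2-TZVP//B3LYP-D3(BJ)/def2-SVP in the gas phase.

Where on the path does the transition state lie? The transition state lies at 56% of the stretch of the path in which the bonds change. Judged by how far the bond changes have come, the transition state is central. Look at N3-C6 and N4-C2 there: 56% into the stretch of the path in which the bonds change, the electronic energy at B3LYP-D3(BJ)/def2-SVP in the gas phase stands at 14.5 kcal/mol above the complex of the two partners; N3-C6 is 2.18 Å long (bond order 0.38), N4-C2 is 2.05 Å long (0.41).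

At 56% of that stretch the path is not yet at its end: the energy there lies 41.5 kcal/mol above the minimum at the product end of the path. The step carries a -27.0 kcal/mol reaction energy in electronic energy between the minima at the two ends of the path at B3LYP-D3(BJ)/def2-SVP in the gas phase.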